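Start with what stays put: the chromone, the tetrazole ring, the methyl group and the carbonyl keep every bond through this step. Here is the molecule: `[nH:9]1nn[n:2][c:5]1[N:4]([CH3:1])[C:7]([c:8]1oc2c(cccc2)c(=O)[cH:3]1)=[O:6]`

The moving part is C7-N4, the link between the carbonyl carbon and the nitrogen that carries methyl carbon C1 and tetrazole carbon C5. What kind of step is that? The step is a rotation about the carbon-nitrogen bond in an N-aryl amide. You can trace the carbonyl carbon to C8 on the chromone, and you can find H9 on the tetrazole nitrogen next to C5. The source of both energies and geometries is OrbMol v2, which is a neural network potential. Which group keeps company with the carbonyl oxygen? The side of O6 is held by C5 in the starting form and by C1 in the final form.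

The forecaster saw a tertiary amide whose nitrogen had to share its lone pair with the electron-poor tetrazole, and judged that this weakened the double-bond character of the axis, though the electron-poor acyl carbon on the chromone side pulled partly the other way. On that reasoning alone, the intrinsic barrier looked lower than that of a simple dialkyl amide. The decisive feature, in the forecaster's view, was H9, which could reach O6 and complete a hydrogen-bonded ring that locked tetrazole and amide into a shared plane. Rotation had to break that contact, and the forecaster therefore charged the saddle for the lost conjugation and for most of the hydrogen bond, which pushed the estimate up. At the end point the tetrazole was pictured against the chromone and turned out of plane, with only a weak contact in return, and that form was placed above the start. At the saddle the forecaster pictured the nitrogen pyramidalizing and the axis stretching to a single-bond value.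

What came out of the calculation? Gas-phase electronic energy is meant, measured from the starting form. This step carries a barrier of 15.5 kcal/mol. The path was traced from one initial conformer. For the barrier the forecast was 16.0 kcal/mol, 0.5 kcal/mol too high. Counted from the start, the final form is 4.4 kcal/mol higher. For end minus start the forecast stood at 7.0 kcal/mol, 2.6 kcal/mol too high. That leaves a return barrier of 11.1 kcal/mol. The potential aims to copy ωB97M-V with def2-TZVPD.

Does the axis stretch? C7-N4 runs from 1.37 Å through 1.44 Å at the top of the barrier to 1.38 Å. For the axis at the transition state the guess, 1.44 Å, equals what was computed. And the nitrogen? The angle sum at N4 reads about 350° at the top of the barrier, against 360° in the starting form and 360° in the final form. At the top of the barrier both groups on N4 lean away from O6, one on each face of the carbonyl plane. The torsion O6-C7-N4-C1 reads 111° at the top of the barrier, against about 170° in the starting form and about 10° in the final form. In the starting form the torsion angle O6-C7-N4-C5 is about -10°, at the top of the barrier -107°, in the final form about -165°. What about the carbonyl? C7-O6 is 1.22 Å in the starting form, 1.20 Å at the top of the barrier and 1.21 Å in the final form. And the contact the forecaster leaned on? The contact H9···O6 runs from 2.1 Å through 3.1 Å at the top of the barrier to 4.0 Å.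

Does anything else move? C7-C8 turns as well on the way. The twist about C7-C8 (zero when flat) goes from about 50° in the starting form to about 10° at the top of the barrier and to about 40° in the final form. A turn about N4-C5 comes with the motion. The twist about N4-C5 (zero when flat) goes from about 5° in the starting form to about 0° at the top of the barrier and to about 45° in the final form. Only one of the two paths over the top was calculated.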